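Let us put on the board what the forecaster could see, and what not. It had the two reactants, `C[CH:6]=[O:5]` and `N[N:9](N)[CH3:4]`, and the single product `C[C@@H:6]([O:5][CH3:4])[N:9](N)N`. It had the list of bonds that change, and it knew what was asked. Of the calculation it saw nothing at all.

We read the drawing ourselves. N9-C6 forms and C4-O5 forms. C4-N9 breaks, and C6-O5 drops to a single bond. The four reacting atoms N9, C6, O5 and C4 make a ring of four at the transition state, so the methyl carbon changes hands from nitrogen to oxygen inside that ring.

Now the forecast. The forecaster reasoned that the shift of the methyl group would be the costly part of the step. It pictured the methyl carbon held by both nitrogen and oxygen with its hydrogens flattened. It argued that a four-membered ring would deny that carbon a proper backside attack and would force poor angles. The forecaster thought that the two amino groups on the nitrogen should make it a more willing nucleophile and should steady it as the methyl group leaves. It judged that these helps would trim the barrier and that they could not remove the penalty of the ring. For the geometry, the forecaster assumed that the attack of nitrogen on the carbonyl carbon would be the more advanced change. It therefore expected the new nitrogen-carbon contact to be the shorter of the two forming bonds and the new oxygen-methyl contact to be the longer. The forecaster concluded that the bonds would be roughly evenly divided between old and new, and that the transition state would be central.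

We turn to the saddle point itself. The calculation gives lengths of 1.53 Å for N9-C6 and 2.11 Å for C4-O5 and 2.11 Å for C4-N9 at the transition state. To say how much bonding stands behind those lengths we need a definition: by bond order is meant the Wiberg bond order in the IAO basis, by charge the IAO charge, at B3LYP-D3(BJ)/def2-SVP on the data set's geometries. With that, the calculation gives an N9-C6 bond order of 0.84 at the transition state, beside a C4-O5 bond order of 0.42 and a C4-N9 bond order of 0.42. The carbonyl bond is part of the same picture, and the calculation gives a C6-O5 bond order of 1.15. On how much of its change each bond has made: N9-C6 stands at 87% of its change in bond order, and C4-O5 stands at 43% of its change in bond order. For the breaking bond, C4-N9 stands at 58% of its change in bond order. Over the set, the three forming and breaking bonds have made 63% of their change in bond order on average. The calculation also shows O5 with a charge of -0.59 e and C4 with a charge of -0.27 e.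

Next we ask how high this ring of four stands, and for that we fix our convention: energies are given in electronic energy at B3LYP-D3/TZVP in the gas phase, unless something else is named, and a barrier is counted from the separate reactants, each as the data set optimised it on its own. The energies are the RGD1 data set's own, at B3LYP-D3/TZVP; the set assigned the saddle point to this reaction with a trained classifier and reports no path followed from it at a DFT level; bond orders and charges are ours, at B3LYP-D3(BJ)/def2-SVP on the data set's geometries. For the forward direction the calculation gives a 57.0 kcal/mol barrier in electronic energy at B3LYP-D3/TZVP in the gas phase (above the separate reactants, each as the data set optimised it on its own). Between the two sides it gives a reaction energy of -6.1 kcal/mol in electronic energy at B3LYP-D3/TZVP in the gas phase (between the molecules of the two sides, each as the data set optimised it on its own). For the way back it gives a reverse barrier of 63.1 kcal/mol in electronic energy at B3LYP-D3/TZVP in the gas phase (above the product as the data set optimised it on its own).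

Now we go through the items one at a time. On the height: the blind forecast of 42.0 kcal/mol for the barrier in electronic energy at B3LYP-D3/TZVP in the gas phase (above the separate reactants, each as the data set optimised it on its own) came out 15.0 kcal/mol too low. On the new bond from nitrogen to the carbonyl carbon: the blind forecast of 1.85 Å for N9-C6 at the transition state came out 0.32 Å too long. On the new bond from the methyl carbon to oxygen: the forecast of 2.05 Å for C4-O5 came out 0.06 Å too short, which counts as a hit. On where the saddle point sits: the blind forecast that the transition state would be central does not hold: the saddle point is late.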